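What do people mean by "the barrier" of a step, when one saddle point can be quoted as several numbers?

Begin with the ring of atoms in which the bonds change, and read it off the reaction as drawn: `N#C[C@H:5]([O:9][CH:8]=[CH2:1])[CH:2]=[CH2:3]>>N#C/[CH:5]=[CH:2]/[CH2:3][CH2:1][CH:8]=[O:9]`. Walk along the reactant: C1 is doubly bonded to C8, C8 carries O9, O9 is joined to C5, C5 carries the cyano group and C2, and C2 is doubly bonded to C3. That chain runs through six atoms, and its two ends, C1 and C3, are the atoms that meet. C1-C3 forms, which closes the ring, and O9-C5 breaks. Around them, C8-O9 rises to a double bond and C5-C2 rises to a double bond, while C1-C8 drops to a single bond and C2-C3 drops to a single bond. At the saddle point the reacting atoms form a ring of six atoms, in a chair.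

The step drawn here, read from left to right, is a Claisen-type [3,3]-sigmatropic rearrangement of an allyl vinyl or allyl aryl ether, sulfide or amine.

So we have one saddle point and three questions to put to it. How high does it stand? From which minimum is that height counted? How far does the number move when the method changes and the structures stay the same?

Let us fix the terms of the count. Unless something else is named, an energy here is an electronic energy at ωB97M-V/def2-TZVP on geometries from B3LYP-D3(BJ)/def2-SVP in the gas phase and a barrier is counted from the reactant at its lowest located minimum. In these terms, the calculation gives the step a barrier that comes to 29.4 kcal/mol above the reactant at its lowest located minimum, in electronic energy at ωB97M-V/def2-TZVP//B3LYP-D3(BJ)/def2-SVP in the gas phase.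

Now the starting point. Following the path from the saddle point towards the reactant leads to a minimum at its reactant end, and that is a starting point of its own. Counted from there, the step has a barrier that comes to 28.4 kcal/mol above the minimum at the reactant end of the path, in electronic energy at ωB97M-V/def2-TZVP//B3LYP-D3(BJ)/def2-SVP in the gas phase.

Next, keep the structures and change the method used for the energy. One set of structures, the saddle point and the minima on both sides as optimised at B3LYP-D3(BJ)/def2-SVP, gives a barrier in electronic energy above the reactant at its lowest located minimum in the gas phase of 23.0 kcal/mol at B3LYP-D3(BJ)/def2-SVP, 30.0 kcal/mol at M06-2X/def2-TZVP, 30.4 kcal/mol at ωB97X-D/def2-SVP and 29.4 kcal/mol at ωB97M-V/def2-TZVP. Written as a shift, with B3LYP-D3(BJ)/def2-SVP as the reference, M06-2X/def2-TZVP//B3LYP-D3(BJ)/def2-SVP gives a barrier, counted from the reactant at its lowest located minimum, that is 7.0 kcal/mol higher, in electronic energy in the gas phase. In the same way, with B3LYP-D3(BJ)/def2-SVP as the reference, ωB97X-D/def2-SVP//B3LYP-D3(BJ)/def2-SVP gives a barrier, counted from the reactant at its lowest located minimum, that is 7.4 kcal/mol higher, in electronic energy in the gas phase.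

Last comes the medium around the molecule, treated with two continuum models for each of two solvents. Going from the gas phase to a conductor-like polarizable continuum model of acetonitrile at B3LYP-D3(BJ)/def2-SVP, in electronic energy, lowers the barrier, counted from the reactant at its lowest located minimum, by 1.7 kcal/mol. Beside it, going from the gas phase to the SMD (solvation model based on density) continuum model of acetonitrile at B3LYP-D3(BJ)/def2-SVP, in electronic energy, lowers the barrier, counted from the reactant at its lowest located minimum, by 2.0 kcal/mol. For the second solvent, going from the gas phase to a conductor-like polarizable continuum model of toluene at B3LYP-D3(BJ)/def2-SVP, in electronic energy, moves the barrier, counted from the reactant at its lowest located minimum, by 0.8 kcal/mol: the two values count as about the same. Beside that, going from the gas phase to the SMD (solvation model based on density) continuum model of toluene at B3LYP-D3(BJ)/def2-SVP, in electronic energy, lowers the barrier, counted from the reactant at its lowest located minimum, by 1.4 kcal/mol.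

Where does the step lead? It leads to `N#C/C=C/CCC=O`, with the cyano group now on a carbon-carbon double bond and the oxygen doubly bonded to carbon.

The step has a reaction energy of -25.9 kcal/mol between the minima at the two ends of the path, in electronic energy at B3LYP-D3(BJ)/def2-SVP in the gas phase.

The path shows a reaction energy of -24.4 kcal/mol between the minima at the two ends of the path, in electronic energy at ωB97M-V/def2-TZVP//B3LYP-D3(BJ)/def2-SVP in the gas phase.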